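`CCOC(=O)[C:4]1=[CH:3][CH:5]=[CH:8][C@@:1]1(C)[C:2](=O)OC`

The new bond is C2-C4 and the bond that breaks is C2-C1, as drawn in `CCOC(=O)[C:4]1=[CH:3][CH:5]=[CH:8][C@@:1]1(C)[C:2](=O)OC>>CCOC(=O)[C@:4]1([C:2](=O)OC)[CH:3]=[CH:5][CH:8]=[C:1]1C`. C2 is the carbonyl carbon of the methyl ester group. On the left it is bonded to C1, the ring carbon that also carries the methyl group; on the right it is bonded to C4, the neighbouring ring carbon that carries the ethyl ester group. The five-membered ring stays whole, but its double bonds change places: C4-C3 drops to a single bond and C3-C5 rises to a double bond, while C5-C8 drops to a single bond and C1-C8 rises to a double bond.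

As drawn, from left to right, this step is a [1,5]-sigmatropic shift of an acyl group around a cyclopentadiene ring.

Where do the structures of this path come from? The saddle point and the minima on both sides were optimised at B3LYP-D3(BJ)/def2-SVP, and in the transition state the carbonyl group of the ethyl ester is s-trans to the reacting C4-C3 double bond. Every other level in this text is a single point on those structures.

How high does the saddle point stand above the reactant? Unless something else is named, an energy here is an electronic energy at B3LYP-D3(BJ)/def2-SVP in the gas phase, and a barrier is counted from the reactant at its lowest located minimum. For this step, the calculation gives a 33.6 kcal/mol barrier in electronic energy above the reactant at its lowest located minimum at B3LYP-D3(BJ)/def2-SVP in the gas phase.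

What do the single points give for the same saddle point? The first one yields a 35.7 kcal/mol barrier in electronic energy above the reactant at its lowest located minimum at ωB97M-V/def2-TZVP//B3LYP-D3(BJ)/def2-SVP in the gas phase. The second one yields a 35.6 kcal/mol barrier in electronic energy above the reactant at its lowest located minimum at ωB97X-D/def2-TZVP//B3LYP-D3(BJ)/def2-SVP in the gas phase.

What separates the two sides of the step? The optimised minima give a reaction energy in electronic energy between the separate, relaxed molecules of the two sides at B3LYP-D3(BJ)/def2-SVP in the gas phase that comes to 5.0 kcal/mol. A single point on those minima gives a reaction energy in electronic energy between the separate, relaxed molecules of the two sides at ωB97M-V/def2-TZVP//B3LYP-D3(BJ)/def2-SVP in the gas phase that comes to 4.5 kcal/mol. The remaining single point gives a reaction energy in electronic energy between the separate, relaxed molecules of the two sides at ωB97X-D/def2-TZVP//B3LYP-D3(BJ)/def2-SVP in the gas phase that comes to 4.9 kcal/mol.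

How far does each single-point barrier stand from the barrier at the level of the geometry? Going from B3LYP-D3(BJ)/def2-SVP to ωB97M-V/def2-TZVP//B3LYP-D3(BJ)/def2-SVP, in electronic energy in the gas phase, raises the barrier, counted from the reactant at its lowest located minimum, by 2.1 kcal/mol. For the second single point, going from B3LYP-D3(BJ)/def2-SVP to ωB97X-D/def2-TZVP//B3LYP-D3(BJ)/def2-SVP, in electronic energy in the gas phase, raises the barrier, counted from the reactant at its lowest located minimum, by 2.0 kcal/mol.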